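In `[CH:7]#[N+:9][NH-:5].CO/[CH:4]=[CH:6]/C>>CO[C@H:4]1[NH:5][N:9]=[CH:7][C@@H:6]1C`, two bonds have to be made, C7-C6 and N5-C4, while C6-C4 drops to a single bond and C7-N9, drawn triple on the left, is double on the right. The step drawn here, read from left to right, is a 1,3-dipolar cycloaddition of a nitrile imine to an alkene. The nitrile imine `[CH:7]#[N+:9][NH-:5]` is a chain of three heavy atoms: C7 carries one hydrogen, N9 carries a formal positive charge, and the terminal N5 carries one hydrogen and a formal negative charge. The alkene `C/[CH:6]=[CH:4]/OC` is an enol ether, with a methoxy group on C4 and a methyl group on C6; these two groups stand trans across the double bond. The product `CO[C@H:4]1[NH:5][N:9]=[CH:7][C@@H:6]1C` is a five-membered ring of C4, N5, N9, C7 and C6. The formal charges on N9 and N5 are gone from it. No pair of atoms bonded on the left is separated on the right. C4 and C6 are stereocentres in the product, with the configurations as drawn. Electronic energies in the gas phase are used throughout; each reaction energy is taken between the separate, relaxed molecules of the two sides; the geometries come from B3LYP-D3(BJ)/def2-SVP and stay the same at both levels. At M06-2X/def2-TZVP this step's reaction energy is -65.7 kcal/mol; at ωB97M-V/def2-TZVP it is -68.9 kcal/mol; the shift is -3.2 kcal/mol. Over 323 counted steps of this class, the shift has a median of -3.4 kcal/mol, eight of ten from -4.1 kcal/mol to -2.9 kcal/mol; among those counted, this step lies inside that span. For a further step in this class, take 3.4 kcal/mol off the value at M06-2X/def2-TZVP, and the result estimates that step's reaction energy at ωB97M-V/def2-TZVP; 0.7 kcal/mol is the margin, as far as that span reaches from the median; that margin is on the change of level alone. For this step the rule yields -65.7 kcal/mol less 3.4 kcal/mol, that is -69.1 kcal/mol; the calculation at ωB97M-V/def2-TZVP has -68.9 kcal/mol; the difference, 0.2 kcal/mol, is inside the margin.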